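`C1COC([C:3](=[O:7])[CH2:2][SiH3:6])O1`

Start with what is on the page. C3 is a ketone carbon: it carries O7 as its carbonyl oxygen, a five-membered ring with two oxygens, and the methylene carbon C2. C2 carries the silyl group, with Si6 attached directly. The step as drawn is `C1COC([C:3](=[O:7])[CH2:2][SiH3:6])O1>>C1COC([C:3]([O:7][SiH3:6])=[CH2:2])O1`. As drawn, from left to right, this step is a 1,3-shift of a silyl group from carbon to oxygen. Si6-O7 forms and Si6-C2 breaks; C2-C3 rises to a double bond and C3-O7 drops to a single bond. On the right-hand side the silicon sits on O7 and C2 is a methylene end.

From these structures the forecaster pictured Si6 reaching O7 while still bonded to C2. It reasoned that silicon would tolerate such extra coordination. The forecaster reasoned that the oxygen lone pair would attack silicon, so Si6-O7 would lead Si6-C2 along the path. It concluded that the whole change would run in one concerted stage. The forecaster judged that the transition state would sit near the middle of the path. It thought a shift of this kind would be reachable with heat but would not come easily.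

Now for the calculation: the level is B3LYP-D3(BJ)/def2-SVP in the gas phase, the energies are given in electronic energy and a barrier is counted from the minimum at the reactant end of the path, unless something else is named. By bond order is meant the Wiberg bond order in the IAO basis. The two bonds to watch on the way up are Si6-O7 and Si6-C2: once 26% of the stretch of the path in which the bonds change lies behind, the electronic energy at B3LYP-D3(BJ)/def2-SVP in the gas phase has come to 17.7 kcal/mol above the minimum at the reactant end of the path; Si6-O7 measures 2.27 Å (bond order 0.13), Si6-C2 measures 1.97 Å (0.81).

Where does the transition state lie? 60% of the stretch of the path in which the bonds change lies before the transition state. The blind forecast that the transition state would be central holds: the two forming and breaking bonds have made 54% of their change in bond order at the transition state, on average: by that measure (under 40% early, over 60% late) it is central; where it lies on the way, in per cent of the stretch, is another measure.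

How high is that point? The calculation gives a barrier of 29.8 kcal/mol at ωB97M-V/def2-TZVP//B3LYP-D3(BJ)/def2-SVP in the gas phase, in electronic energy, above the minimum at the reactant end of the path. Beside it stands a barrier of 34.3 kcal/mol at B3LYP-D3(BJ)/def2-SVP in the gas phase, in electronic energy, above the minimum at the reactant end of the path. The blind forecast of 32.0 kcal/mol for the barrier in electronic energy above the minimum at the reactant end of the path at B3LYP-D3(BJ)/def2-SVP in the gas phase was 2.3 kcal/mol too low.

Do Si6-O7 and Si6-C2 change together or one after the other? Si6-O7 has made half of its change by 58% of the stretch of the path in which the bonds change, and Si6-C2 has made half of its change by 58% of that stretch. At the transition state, Si6-C2 and Si6-O7 are about equally far along. Concerning the sequence, the blind forecast that Si6-O7 would change before Si6-C2 along the path stays open: the calculation does not settle it. Turning to the shape of the energy profile, the forecast that the path would run in one stage holds: the path runs in one stage.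

Now Si6-C2 and Si6-O7 once more, on the far side of the saddle point: once 97% of the stretch of the path in which the bonds change lies behind, the electronic energy at B3LYP-D3(BJ)/def2-SVP in the gas phase has come to 11.6 kcal/mol above the minimum at the reactant end of the path; Si6-O7 measures 1.74 Å (bond order 0.73), Si6-C2 measures 2.65 Å (0.05). The path goes on beyond the point at 97% of that stretch: the energy there is still 17.7 kcal/mol above the minimum at the product end of the path. The calculation puts the whole step at a -6.1 kcal/mol reaction energy at B3LYP-D3(BJ)/def2-SVP in the gas phase, in electronic energy, between the minima at the two ends of the path.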